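`Brc1ccc([C@H:5]2[CH:6]=[CH:8][CH2:4]2)cc1`

What happens when this aryl cyclobutene opens, and how high is its barrier?

Let's go through it slowly. The bonds to name are C5-C4, C5-C6, C6-C8 and C8-C4, all of them in the reaction as drawn: `Brc1ccc([C@H:5]2[CH:6]=[CH:8][CH2:4]2)cc1>>Brc1ccc(/[CH:5]=[CH:6]/[CH:8]=[CH2:4])cc1`.

Start on the left. The reactant, `Brc1ccc([C@H:5]2[CH:6]=[CH:8][CH2:4]2)cc1`, is a cyclobutene: a four-membered carbon ring holding one double bond, with a bromophenyl group on one of its saturated carbons. That carbon is C5, a stereocentre as drawn, bonded to C6 and to C4 in the ring. C6 and C8 carry the double bond. C4 is the methylene carbon, and it closes the ring back to C5.

Now look at the right side, `[CH2:4]=[CH:8]/[CH:6]=[CH:5]/c1ccc(Br)cc1`. This is an open chain, a diene, and the same carbons run along it in the sequence C5, C6, C8, C4. The bromophenyl group still stands on C5, C4 is now a terminal methylene, and the double bond at C5 is drawn trans. C5, now doubly bonded, is no stereocentre any more.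

Setting the two drawings side by side gives the bond changes. C5-C4 breaks, and the ring is gone with it. C5-C6 rises to a double bond. C8-C4 rises to a double bond. C6-C8 drops to a single bond. No atom enters or leaves, so this is an isomerisation of one molecule, and the bromophenyl group stands outside the changes as drawn. All of this happens in the one step, across one saddle point, and the height of that saddle point is what you asked about.

Each number in a solvent rests on single points at the gas-phase geometries, in electronic energy at B3LYP-D3(BJ)/def2-SVP, and is set against the gas phase; the barrier is counted from the minimum at the reactant end of the path; up to 0.5 kcal/mol counts as about the same.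

The calculation gives the ring opening a barrier of 27.3 kcal/mol in the gas phase.

In the conductor-like model acetonitrile leaves the barrier unchanged to the tenth of a kcal/mol and toluene leaves it unchanged to the tenth of a kcal/mol: both count as about the same as in the gas phase.

In SMD acetonitrile raises the barrier by 0.5 kcal/mol and toluene raises it by 0.6 kcal/mol: the first counts as about the same as in the gas phase.

Between the conductor-like model and SMD the barrier differs most for toluene: by 0.6 kcal/mol, SMD's being the higher.

The charges are IAO charges.

The labelled atoms are C5, which bears the bromophenyl group, C6 and C8, which share the drawn double bond, and C4, the methylene carbon; the bonds that change at them are C5-C4, C5-C6, C6-C8 and C8-C4.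

Signs aside, the labelled atoms bear about as much charge at the transition state as at the reactant end of the path.

Of every 100 steps computed alike whose labelled atoms bear about as much charge, signs aside, at the transition state, acetonitrile in the conductor-like model lowers the barrier in 51, leaves it about the same in 33 and raises it in 16: this step is one of the 33 with about the same barrier; in SMD acetonitrile leaves this step's barrier about the same.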